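What sits on the reacting atoms before anything happens? The drawing `C=CC[N:1]=[N+:3]=[N-:7].c1coc(C[C:8]#[CH:5])n1>>C=CC[n:1]1[n:3][n:7][c:8](Cc2ncco2)[cH:5]1` settles it for the oxazol-2-yl member: N1 of the azide carries the allyl group, C5 of the alkyne carries a hydrogen, and C8 carries a methylene carbon that bears the oxazole ring. Two bonds must form, N1-C5 and N7-C8. The trifluoromethoxy member keeps the same azide, `C=CCN=[N+]=[N-]`, and has the alkyne `[CH:5]#[C:8]COC(F)(F)F` as its partner. The changed group stands on that methylene carbon: one atom removed from C8, and on no reacting atom itself.

What should so remote a change do? The forecaster reasoned that the filled orbital of the azide and the empty orbital of the alkyne would govern the reaction, and that pulling electron density out of the triple bond would lower the barrier. It reasoned that the trifluoromethoxy group would drain the triple bond through the methylene carbon more strongly than the oxazol-2-yl group. It expected the trifluoromethoxy member to have the lower barrier. It reasoned that the methylene spacer would attenuate both groups and limit the gap between them.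

Unless something else is named, barriers are counted from the separated molecules and given in electronic energy, in the gas phase, at ωB97M-V/def2-TZVP//B3LYP-D3(BJ)/def2-SVP. On the ranking of the two members, the blind forecast that the trifluoromethoxy member would have the lower barrier holds: the barrier in electronic energy above the separated molecules at ωB97M-V/def2-TZVP//B3LYP-D3(BJ)/def2-SVP in the gas phase for the oxazol-2-yl member, 18.7 kcal/mol, is higher than that for the trifluoromethoxy member, 16.8 kcal/mol. As for the size of the separation, the blind forecast of 1.2 kcal/mol for the gap by which the trifluoromethoxy member would lie below the other, both barriers taken in electronic energy above the separated molecules at ωB97M-V/def2-TZVP//B3LYP-D3(BJ)/def2-SVP in the gas phase, came out 0.7 kcal/mol too small, which counts as a hit. From one member to the other, the barrier in electronic energy above the separated molecules at ωB97M-V/def2-TZVP//B3LYP-D3(BJ)/def2-SVP in the gas phase of the oxazol-2-yl member lies 1.9 kcal/mol above that of the trifluoromethoxy member.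

Where in the structures can that energy be seen? The transition state has to be inspected, and its reacting atoms form a ring of five atoms in both members. Begin with the forming bond at C8, the atom beside the changed group. N7-C8 at the transition state of the trifluoromethoxy member, 2.24 Å, is longer than that bond at the transition state of the oxazol-2-yl member, 2.20 Å. How do the two forming bonds compare within each member? N1-C5 at the transition state of the trifluoromethoxy member, 2.15 Å, is shorter than N7-C8, 2.24 Å, and N1-C5 at the transition state of the oxazol-2-yl member, 2.16 Å, is shorter than N7-C8, 2.20 Å.

Is a distance enough, though? A sceptic wants to know how far each bond has come, which calls for bond orders. By bond order is meant the Wiberg bond order in the IAO basis, at B3LYP-D3(BJ)/def2-SVP. N1-C5 and N7-C8 are about equally far along at the transition state of the trifluoromethoxy member, and at the transition state of the oxazol-2-yl member, N1-C5 and N7-C8 are about equally far along. What of the two members side by side? The two members are about the same in the N1-C5 distance, the mean share of their change in bond order that the two forming bonds have made and the synchronicity, all at the transition state. And where on the path does the saddle point stand? The transition state is early in both members.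

Where does the step end? The reaction energy in electronic energy between the separate, relaxed molecules of the two sides at ωB97M-V/def2-TZVP//B3LYP-D3(BJ)/def2-SVP in the gas phase for the trifluoromethoxy member, -78.2 kcal/mol, and that for the oxazol-2-yl member, -77.6 kcal/mol, are about the same. One check remains: how far does the effect hang on the method? The barrier in electronic energy above the separated molecules at B3LYP-D3(BJ)/def2-SVP in the gas phase for the trifluoromethoxy member, 10.8 kcal/mol, is lower than that for the oxazol-2-yl member, 12.0 kcal/mol.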